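Which bonds have to be made and broken in `CC(=O)[CH:1]=[N+:4]=[N-:3].FC(F)(F)[N:8]=[CH2:2]>>CC(=O)[C@H:1]1[N:4]=[N:3][N:8](C(F)(F)F)[CH2:2]1`?

As drawn, from left to right, this step is a 1,3-dipolar cycloaddition of a diazo compound to an imine.

Two bonds have to be made, C1-C2 and N3-N8, and the drawing shows no bond that breaks outright. To see where they come from, take the two molecules in turn. The diazo compound, `CC(=O)[CH:1]=[N+:4]=[N-:3]`, holds a chain of three reacting atoms: C1 is double-bonded to N4, and N4 is double-bonded to N3. N4 carries a formal positive charge and N3 a formal negative charge. C1 bears one hydrogen and an acetyl group, whose carbonyl carbon is joined directly to C1 and carries a methyl group. The imine, `FC(F)(F)[N:8]=[CH2:2]`, brings two reacting atoms. C2 is a methylene end with two hydrogens, double-bonded to N8, and N8 bears a trifluoromethyl group.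

Now pair the atoms. The two ends of the diazo chain are C1 and N3, and the two atoms of the imine are C2 and N8. Carbon meets carbon in the new bond C1-C2, and nitrogen meets nitrogen in the new bond N3-N8. N4, the middle atom of the chain, gains no new partner. C1-N4 drops to a single bond, and C2-N8 drops to a single bond. N4-N3 is drawn as a double bond on both sides of the arrow.

What is new in `CC(=O)[C@@H:1]1[CH2:2][N:8](C(F)(F)F)[N:3]=[N:4]1` is a five-membered ring that runs from C1 through N4, N3, N8 and C2 back to C1. It has three nitrogens in a row and carries no formal charges. C1 now bears four different neighbours and is drawn with one configuration, and N8 now has three single bonds, one of them to the trifluoromethyl group.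

B3LYP-D3(BJ)/def2-SVP, gas phase, for energies, geometries and harmonic frequencies alike; in this class two molecules meet at the saddle point, and both barriers count from the separated molecules.

The energy that vibrations keep at absolute zero, the zero-point energy, differs between starting point and saddle point: that difference is added.

This reaction's barrier: 12.3 kcal/mol in electronic energy, 13.5 kcal/mol with zero-point energy; the correction is +1.2 kcal/mol.

In the 54 reactions counted for this class the median correction is +1.7 kcal/mol, four in five from +1.2 kcal/mol to +2.1 kcal/mol.

For a further reaction of the class: its electronic barrier plus 1.7 kcal/mol, margin 0.5 kcal/mol: enough in at least four of five counted reactions.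

This reaction's own sum, 14.0 kcal/mol, misses the computed 13.5 kcal/mol by 0.5 kcal/mol: inside the margin.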